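At the reactant end of the path two molecules lie side by side with every bond still as drawn: the vinyl sulfide `C/C=C/[S:1]C` and the peracid `C[C:2](=[O:5])[O:8][OH:9]`. In the sulfide, S1 carries a methyl group and a propenyl group. In the peracid, C2 holds a methyl group, the carbonyl oxygen O5 and the oxygen O8; O8 is joined to the terminal oxygen O9, and O9 bears H9. The products are the sulfoxide `C/C=C/[S@:1](C)=[O:9]` and the acid `C[C:2]([OH:5])=[O:8]`.

Comparing the two sides gives the list of changes. S1-O9 forms, and so does H9-O5. O9-H9 breaks, and O9-O8 breaks. Within the carboxyl group, O8-C2 rises to a double bond and C2-O5 drops to a single bond. The oxygen atom O9 thus passes from the peracid to sulfur, while H9 passes from O9 to O5.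

The drawn structures leave several things open. Does the transfer of O9 run alongside the transfer of H9, or is one of the two events displaced from the other? Where on the path does the transition state lie? How high is the barrier?

Two conventions are needed to follow the path: bond orders are Wiberg bond orders in the IAO basis, and energies are given in electronic energy at B3LYP-D3(BJ)/def2-SVP in the gas phase, unless something else is named, and a barrier is counted from the complex of the two partners.

The place to start is the contact between S1 and O9, set against the peroxide link and the position of H9 between its two oxygen atoms. In the calculation, at 1% of the stretch of the path in which the bonds change the electronic energy at B3LYP-D3(BJ)/def2-SVP in the gas phase is 7.5 kcal/mol above the complex of the two partners, with S1-O9 at 2.56 Å (bond order 0.06), H9-O5 at 1.79 Å (0.09), O9-H9 at 0.99 Å (0.75), O9-O8 at 1.46 Å (0.92).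

As for the location of the saddle point, the transition state lies at 48% of the stretch of the path in which the bonds change. The climb to it comes out as a barrier of 16.3 kcal/mol in electronic energy above the complex of the two partners at B3LYP-D3(BJ)/def2-SVP in the gas phase. A single-point evaluation on the same geometries yields a barrier of 22.8 kcal/mol in electronic energy above the complex of the two partners at ωB97M-V/def2-TZVP//B3LYP-D3(BJ)/def2-SVP in the gas phase.

Beyond the saddle point the same four distances are worth reading again, with particular attention to which oxygen atom holds H9. The optimised path shows that at 75% of the stretch of the path in which the bonds change the electronic energy at B3LYP-D3(BJ)/def2-SVP in the gas phase is 11.8 kcal/mol above the complex of the two partners, with S1-O9 at 1.82 Å (bond order 0.75), H9-O5 at 1.55 Å (0.23), O9-H9 at 1.06 Å (0.63), O9-O8 at 2.13 Å (0.19).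

What remains is the question of sequence between the oxygen transfer and the proton transfer. For the bond to sulfur, along the path H9-O5 lags behind S1-O9. For the peroxide link, along the path O9-O8 changes before O9-H9. For the two bonds to H9, along the path H9-O5 and O9-H9 change together.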